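`CC(=O)[C:5]#[N+:3][O-:6].CC(C)[C:4]#[CH:7]`

The ring of reacting atoms at the saddle point has five members, C5, N3, O6, C7 and C4, and they come from the two molecules of this reaction: `CC(=O)[C:5]#[N+:3][O-:6].CC(C)[C:4]#[CH:7]>>CC(=O)[c:5]1[n:3][o:6][cH:7][c:4]1C(C)C`. As drawn, from left to right, this step is a 1,3-dipolar cycloaddition of a nitrile oxide to an alkyne.

The nitrile oxide `CC(=O)[C:5]#[N+:3][O-:6]` contributes a chain of three reacting atoms. C5 is joined by a triple bond to N3, and N3 is joined by a single bond to O6. N3 carries the formal positive charge and O6 the formal negative charge. C5 bears one substituent, an acetyl group, attached through its carbonyl carbon, so a ketone carbonyl stands directly on this reacting carbon. The alkyne `[CH:7]#[C:4]C(C)C` contributes the other two reacting atoms, C4 and C7, which share its triple bond. C7 is the terminal carbon and bears a hydrogen atom, while C4 bears an isopropyl group, attached through the branching carbon of that group. The acetyl and isopropyl groups stay outside the reacting atoms, and none of their bonds changes.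

Two bonds form in this step, and both join one molecule to the other. C5-C4 links the nitrile carbon to the substituted alkyne carbon, and O6-C7 links the oxygen to the terminal alkyne carbon. In a Kekulé structure of the product, C5-N3 drops from a triple to a double bond, and C4-C7 likewise drops from a triple to a double bond. The product `CC(=O)[c:5]1[n:3][o:6][cH:7][c:4]1C(C)C` holds a new five-membered ring free of formal charges, in which C5 bears the acetyl group, C4 the isopropyl group and C7 its hydrogen atom.

B3LYP-D3(BJ)/def2-SVP, gas phase, for energies, geometries and harmonic frequencies alike; in this class two molecules meet at the saddle point, and both barriers count from the separated molecules. Vibrations keep half a quantum each even at absolute zero: the zero-point energy; its change on the way to the saddle point goes into the barrier. In electronic energy 8.0 kcal/mol, with zero-point energy 8.7 kcal/mol: this reaction's correction comes to +0.7 kcal/mol. Over 118 counted reactions of the class: a median of +0.6 kcal/mol, +0.3 kcal/mol to +1.0 kcal/mol for four in five. A margin of 0.4 kcal/mol around the electronic barrier plus 0.6 kcal/mol took in at least four in five of these reactions: keep it for a further reaction. Here: 8.0 kcal/mol plus 0.6 kcal/mol makes 8.6 kcal/mol, against 8.7 kcal/mol computed: 0.1 kcal/mol apart, inside the margin.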